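In the ring of `CC[n:7]1[n:1][c:6](-c2ccc(Cl)cc2)[o:9][c:5]1=O`, an ethyl group sits on N7, a para-chlorophenyl group sits on C6, N1 bears no substituent, and C5 carries a carbonyl oxygen outside the ring. The whole reaction as drawn is `CC[n:7]1[n:1][c:6](-c2ccc(Cl)cc2)[o:9][c:5]1=O>>CC[N-:7][N+:1]#[C:6]c1ccc(Cl)cc1.O=[C:5]=[O:9]`. As drawn, from left to right, this step is a loss of carbon dioxide from a 1,3,4-oxadiazol-2(3H)-one to a nitrile imine.

The starting material is one neutral molecule, built on a five-membered ring of two nitrogens, two carbons and one oxygen. O9 is the ring oxygen, and the bond from it to C6 is one of the two that break, C6-O9 and N7-C5. No new bond joins atoms that were apart on the reactant side. These two breaks cut the ring into a unit of three ring atoms, N7, N1 and C6, and a unit of two, C5 and O9.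

The smaller unit, with the carbonyl oxygen still on C5, is the product `O=[C:5]=[O:9]`. There C5-O9 rises to a double bond, and C5 has a double bond to each of its two oxygens. This molecule carries no formal charges.

The larger unit is the open-chain product `CC[N-:7][N+:1]#[C:6]c1ccc(Cl)cc1`, which holds the ethyl group at one end and the para-chlorophenyl group at the other. C6-N1, a ring bond on the reactant side, is drawn here as a triple bond. N1 carries a formal positive charge and N7 a formal negative charge, and the chain as a whole is neutral.

Both reaction energies are differences between the separate, relaxed molecules of the two sides, product side less reactant side; energies, geometries and harmonic frequencies alike come from B3LYP-D3(BJ)/def2-SVP, gas phase; in this class one molecule becomes two; each species counts as an ideal gas at 1 atm, 298.15 K. In electronic energy the reaction energy is 49.9 kcal/mol, in free energy 33.8 kcal/mol: this step's correction comes to -16.1 kcal/mol. The entropy term alone comes to -13.5 kcal/mol: two molecules move and turn freely where one did, and what was vibration is now free motion; beside the entropy term stands -2.6 kcal/mol of zero-point energy and thermal enthalpy. Leaving the class aside and counting all 8,144 computed steps in which one molecule becomes two, none larger than 24 non-hydrogen atoms, the median correction is -15.1 kcal/mol, four in five from -17.1 kcal/mol to -13.3 kcal/mol; where no class is known, take 15.1 kcal/mol off the electronic reaction energy and keep a margin of 2.0 kcal/mol. That margin comes from the steps counted, most of which lose a small molecule, and does not hold for every class: many steps that split a molecule take off about 18 kcal/mol. -16.4 kcal/mol is the median correction of 111 counted steps of this one class; four in five of them lie from -16.9 kcal/mol to -15.7 kcal/mol; this step lies inside that range. For a further step of the class: take 16.4 kcal/mol off its electronic reaction energy to obtain the one in free energy; margin 0.7 kcal/mol (how far that range reaches from its median); the margins told here describe the correction's spread, not the reaction energy's accuracy. The coarser rule, worked on this step, gives 34.8 kcal/mol where the calculation has 33.8 kcal/mol: 1.0 kcal/mol apart, inside the coarser rule's margin of 2.0 kcal/mol. The class's rule on this step: 49.9 kcal/mol less 16.4 kcal/mol gives 33.5 kcal/mol, 0.3 kcal/mol from the computed 33.8 kcal/mol, inside the class's margin of 0.7 kcal/mol; on this step the class's rule is the closer of the two.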